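The bonds to be made and broken are read off the labelled reaction `C[n:9]1[n:6][c:5](-c2ccc(Br)cc2)[o:4][c:3]1=O>>C[N-:9][N+:6]#[C:5]c1ccc(Br)cc1.O=[C:3]=[O:4]`. The step drawn here, read from left to right, is a loss of carbon dioxide from a 1,3,4-oxadiazol-2(3H)-one to a nitrile imine. Two bonds break, C5-O4 and N9-C3, both of them bonds of the ring. Between atoms that are apart in the reactant, nothing new is joined. Two further bonds change their drawn order: C5-N6 rises from a double to a triple bond, and C3-O4 rises from a single to a double bond. N6-N9 is drawn as a single bond on both sides of the arrow.

The reactant is a neutral molecule built on a five-membered heterocycle, whose ring atoms run N9, N6, C5, O4, C3 and back to N9. N9 carries a methyl group and is bonded to N6 and C3. C5 carries a para-bromophenyl group, is drawn with its double bond to N6, and is bonded to the ring oxygen O4. C3 stands between O4 and N9 and carries an exocyclic carbonyl oxygen, which has no label in the reaction. The methyl group on N9, the aryl group on C5 and the exocyclic oxygen on C3 stay in place; none of their bonds stands among those that change.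

The ring is gone in the products, and two molecules stand to the right of the arrow. In the first, C5 bears the aryl group and a triple bond to N6, N6 carries a formal positive charge, and N9 bears the methyl group and a formal negative charge. The second is carbon dioxide, in which C3 bears two double bonds to oxygen, one of them to O4.

On geometries from B3LYP-D3(BJ)/def2-SVP throughout: electronic energies in the gas phase, with barriers from the reactant at its lowest located minimum. At B3LYP-D3(BJ)/def2-SVP this step's barrier is 55.1 kcal/mol, at ωB97M-V/def2-TZVP 61.4 kcal/mol: a move by +6.3 kcal/mol. Eight of ten of the 54 steps of its class computed alike show a move between +5.1 kcal/mol and +6.7 kcal/mol, with a median of +5.6 kcal/mol: this step lies inside that span. A next step of this class computed alike: its barrier at B3LYP-D3(BJ)/def2-SVP plus the class's median, give or take 1.1 kcal/mol, is what to expect at ωB97M-V/def2-TZVP: it held in eight of ten or more of these steps. This step's own sum, 60.7 kcal/mol, misses its barrier at ωB97M-V/def2-TZVP by 0.7 kcal/mol: within the allowance; without the median added the miss is 6.3 kcal/mol; this step is itself among the 54 steps counted.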